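Two reactions to keep straight: `FC(F)(F)c1ccc([N:4]=[N+:8]=[N-:5])cc1.C[Se][CH:7]=[CH2:9]>>C[Se][C@H:7]1[N:5]=[N:8][N:4](c2ccc(C(F)(F)F)cc2)[CH2:9]1` and `FC(F)(F)c1ccc([N:4]=[N+:8]=[N-:5])cc1.C=CC[CH:7]=[CH2:9]>>C=CC[C@H:7]1[N:5]=[N:8][N:4](c2ccc(C(F)(F)F)cc2)[CH2:9]1`.

The two reactions shown share their class: either one, taken from left to right as drawn, is a 1,3-dipolar cycloaddition of an azide to an alkene.

The single change between the two: the group on C7 is a methylseleno group in the methylseleno member and an allyl group in the allyl member. The methylseleno group is attached through its selenium atom, the allyl group through its methylene carbon.

Left-hand side, for both members: two separate molecules. One is the aryl azide, with the chain N4-N8-N5 drawn with two double bonds, a positive charge on N8 and a negative charge on N5. N4 is bonded to a benzene ring that has a trifluoromethyl group para to it. The other is the alkene, with a double bond between C7 and C9; C9 is the methylene end.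

Right-hand side, for both members: one neutral molecule with a ring of five atoms, running N4, N8, N5, C7, C9 and back to N4. The right-hand side has two bonds that the left-hand side lacks: N4-C9 forms and N5-C7 forms. No link between two atoms is cut. C9-C7 drops to a single bond, and N4-N8 drops to a single bond.

The changed group sits directly on an atom whose bonds change. On the left, C7 is an alkene carbon carrying that group; on the right, C7 is a ring carbon bonded to N5 and C9, and the group is still attached there.

Neither the kind of energy nor the medium changes: each number is an electronic reaction energy in the gas phase; at neither level is a structure relaxed again: reactants and products stand as optimised at B3LYP-D3(BJ)/def2-SVP; two reaction energies within 1.0 kcal/mol of each other are too close to call; otherwise the more negative one is named as the lower; both reaction energies are defined alike: the difference between the separate, relaxed molecules of the two sides, with the left-hand side subtracted.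

At B3LYP-D3(BJ)/def2-SVP, -28.3 kcal/mol is computed as the reaction energy of the methylseleno member, -32.0 kcal/mol as that of the allyl member, so that the allyl member lies 3.7 kcal/mol lower.

The reaction energies at ωB97M-V/def2-TZVP are -30.7 kcal/mol (the methylseleno member) and -34.0 kcal/mol (the allyl member); the difference comes to 3.3 kcal/mol, and the lower value belongs to the allyl member.

On paper, the allyl member's reaction forwards and the methylseleno member's backwards add up to an exchange, whose energy is the allyl member's reaction energy less the methylseleno member's.

From B3LYP-D3(BJ)/def2-SVP to ωB97M-V/def2-TZVP, -2.4 kcal/mol is the shift of the methylseleno member's reaction energy and -2.0 kcal/mol that of the allyl member's; the difference reads -3.7 kcal/mol at B3LYP-D3(BJ)/def2-SVP and -3.3 kcal/mol at ωB97M-V/def2-TZVP and so changes by 0.4 kcal/mol.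

Within the class (837 counted pairs from 758 reactions), the median shift of a reaction energy is 2.8 kcal/mol in size, the median change of a difference 0.4 kcal/mol; eight in ten differences change by 1.0 kcal/mol or less; of 574 pairs with a lower member at B3LYP-D3(BJ)/def2-SVP, that member is still the lower at ωB97M-V/def2-TZVP in 482, the other one in 3, and the call is too close in 89; this pair is one of the pairs counted for the class.

If a pair is a new one of this class, take the difference at ωB97M-V/def2-TZVP to be its value at B3LYP-D3(BJ)/def2-SVP: within 1.0 kcal/mol of that value eight times out of ten; in 482 of the 574 ranked pairs the lower member stays the same; one reaction energy alone shifts by 2.8 kcal/mol in the median, at least double the 0.4 kcal/mol of a difference; the accuracy of either level is not what these counts test.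

Held against that rule, this pair's difference changes by 0.4 kcal/mol, within the rule's 1.0 kcal/mol; and the allyl member keeps the lower reaction energy from B3LYP-D3(BJ)/def2-SVP to ωB97M-V/def2-TZVP.

How often such an estimate holds was counted on some computed cases of the class; for further cases it may hold less often.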